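Question: what does the path of the step `[CH3:9][OH:6].COC[C:4](c1ccc(F)cc1)=[O:3]>>[CH2:9]=[O:6].COC[C@H:4](c1ccc(F)cc1)[OH:3]` look like, and how high is its barrier?

A forecaster saw only the structures, the bonds that change, the level and the medium, while every number of the calculation stayed hidden from it. The step drawn here, read from left to right, is an uncatalysed transfer of two hydrogens from an alcohol to a carbonyl group. Partner A is `[CH3:9][OH:6]`, which bears C9, O6, H6 and H9, and partner B is `COC[C:4](=[O:3])c1ccc(F)cc1`, which bears O3 and C4.

Reading the drawing comes first. H9 moves from C9 to C4, and H6 moves from O6 to O3. H9-C4 and H6-O3 form, while H9-C9 and O6-H6 break. C9-O6 rises to a double bond, and C4-O3 drops to a single bond. Both hydrogens start on partner A and both end on the product that comes from partner B. C4 also carries a methoxymethyl group and an aryl ring with a fluorine in the para position.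

The forecaster reasoned that a transfer with no metal or acid to hold the partners would demand a great deal of reorganization. It expected C4 to bend toward tetrahedral and C9 to flatten. The forecaster pictured H9 shifting between two carbons that would start far apart. The forecaster concluded that all this reorganization would set the height of the barrier. The forecaster reasoned that the step would be uphill because partner A would be a poor source of hydride. An uphill step should place the transition state toward the product side. The forecaster expected H9 to stand closer to C4 than to C9 at that point. It expected H6 to be largely on O3 by then. The transition state should therefore be late.

What does the calculation give for the path as a whole? The path runs in one stage, and the saddle point carries a single imaginary frequency of 1386i cm-1.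

The next question is the cost of reaching that point. What follows is free energy (low modes after Grimme, 1 atm) at ωB97X-D/def2-TZVP on geometries from B3LYP-D3(BJ)/def2-SVP in the gas phase wherever nothing else is named, with each barrier counted from the complex of the two partners. The electronic distortion energy of partner A at B3LYP-D3(BJ)/def2-SVP in the gas phase, 54.6 kcal/mol, is larger than that of partner B, 16.4 kcal/mol. Against that cost stands an electronic interaction energy of -48.2 kcal/mol between the two distorted partners at the transition state at B3LYP-D3(BJ)/def2-SVP in the gas phase. The frontier orbitals of the partners come next: the gap from the HOMO of partner B to the LUMO of partner A at B3LYP-D3(BJ)/def2-SVP, 8.5 eV, is larger than the gap from the HOMO of partner A to the LUMO of partner B at B3LYP-D3(BJ)/def2-SVP, 5.5 eV. The step as a whole carries a reaction energy of 6.4 kcal/mol in free energy (low modes after Grimme, 1 atm) between the minima at the two ends of the path at ωB97X-D/def2-TZVP//B3LYP-D3(BJ)/def2-SVP in the gas phase.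

How high is the climb from the complex? On the geometries optimised at B3LYP-D3(BJ)/def2-SVP, the saddle point's and those of the minima on both sides, the barrier in free energy (low modes after Grimme, 1 atm) above the complex of the two partners in the gas phase comes to 30.5 kcal/mol at B3LYP-D3(BJ)/def2-SVP, 33.2 kcal/mol at M06-2X/def2-TZVP, 27.5 kcal/mol at PBE0-D3(BJ)/def2-SVP, 28.3 kcal/mol at PBE0-D3(BJ)/def2-TZVP and 34.0 kcal/mol at ωB97X-D/def2-TZVP. The blind forecast of 42.0 kcal/mol for the barrier in free energy (low modes after Grimme, 1 atm) above the complex of the two partners at ωB97X-D/def2-TZVP//B3LYP-D3(BJ)/def2-SVP in the gas phase lies 8.0 kcal/mol over the calculated value.

Where does H9 stand at the saddle point? On the side of the receiving carbon, the optimised structure has H9-C4 measuring 1.35 Å at the transition state. The forecast of 1.30 Å for H9-C4 is 0.05 Å shorter than the calculated value and counts as a hit. On the side of C9, the path opens with H9-C9 measuring 1.11 Å at the reactant end of the path and arrives at H9-C9 measuring 1.33 Å at the transition state. The forecast of 1.40 Å for H9-C9 is 0.07 Å longer than the calculated value and counts as a hit.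

And H6? Between the two oxygens the saddle point has O6-H6 measuring 1.25 Å and H6-O3 measuring 1.14 Å.

The electrons are the next matter. Charges are IAO charges and bond orders are Wiberg bond orders in the IAO basis, at B3LYP-D3(BJ)/def2-SVP. The bond order of H9-C4 at the transition state, 0.44, and that of H6-O3, 0.49, are about the same, and the bond order of O6-H6 at the transition state, 0.38, is smaller than that of H9-C9, 0.47. The two carbon-oxygen bonds stand at C9-O6 with a bond order of 1.36 at the transition state and C4-O3 with a bond order of 1.25.

Which way does charge move? Partner A has given up 0.20 e of charge at the transition state, and partner B has taken up 0.20 e of charge at the transition state.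

How far have the bonds come at the saddle point? H9-C9 and H9-C4 are about equally far along at the transition state, and at the transition state, H6-O3 and O6-H6 are about equally far along. The structure has a synchronicity of 0.95 at the transition state, and the four forming and breaking bonds have made 53% of their change in bond order on average at the transition state. The blind forecast that the transition state would be late does not hold: the saddle point is central.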